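`COC(=O)[c:5]1[n:3][n:9][cH:11][n:7][n:10]1.CCOC(=O)[C:4]#[CH:1]`

Start with what sits on the reacting atoms. The six-membered ring holds four nitrogens and two carbons, C5 and C11, and each of these carbons has two nitrogens as ring neighbours. C5 carries a methyl ester group, and C11 carries a hydrogen and nothing else. The alkyne shows the same split: C4 carries an ethyl ester group, and C1 carries a hydrogen. The reaction as drawn is `COC(=O)[c:5]1[n:3][n:9][cH:11][n:7][n:10]1.CCOC(=O)[C:4]#[CH:1]>>CCOC(=O)[C:4]1=[CH:1][C@@H:11]2[N:9]=[N:3][C@@:5]1(C(=O)OC)[N:10]=[N:7]2`.

The step drawn here, read from left to right, is a Diels-Alder reaction of an azine with an alkyne.

Two bonds form, C5-C4 and C11-C1. C4-C1 goes from a triple bond to a double bond. In the drawn adduct, C5 and C11 are bridgeheads joined by three two-atom bridges: N3-N9, N10-N7 and C4-C1. N3-N9 and N10-N7 are drawn as double bonds there.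

From these structures alone, what should happen? The forecaster reasoned that the ring should be short of electrons and should draw them from the filled orbital of the alkyne. It reasoned that the ester on C4 would leave the two partners poorly matched, and it expected a barrier raised by that mismatch. The forecaster expected C11-C1 to change before C5-C4. It reasoned that C11 should hold the larger part of the ring's empty orbital and that C1 should hold the larger part of the alkyne's filled orbital. C5-C4 would join two ester-bearing carbons, so it should trail C11-C1. The forecaster pictured the transition state sitting central along the path. It expected a single stage through one transition state, with no intermediate on the way.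

Now to the calculation. Here the level is B3LYP-D3(BJ)/def2-SVP in the gas phase, energies are told in electronic energy and a barrier is measured from the complex of the two partners, save where something else is named. Bond orders are Wiberg bond orders in the IAO basis.

Look at C5-C4 and C11-C1 on the way up: once 26% of the stretch of the path in which the bonds change lies behind, the electronic energy at B3LYP-D3(BJ)/def2-SVP in the gas phase has come to 17.9 kcal/mol above the complex of the two partners; C5-C4 measures 2.44 Å (bond order 0.15), C11-C1 measures 2.24 Å (0.21).

Where does the transition state lie? The transition state lies at 39% of the stretch of the path in which the bonds change. The blind forecast that the transition state would be central does not hold: the two forming bonds have made 30% of their change in bond order at the transition state, on average: by that measure (under 40% early, over 60% late) it is early; where it lies on the way, in per cent of the stretch, is another measure.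

How high is the pass? The calculation gives a 22.2 kcal/mol barrier at ωB97M-V/def2-TZVP//B3LYP-D3(BJ)/def2-SVP in the gas phase, in electronic energy, above the complex of the two partners. The path itself, as computed, carries a 19.9 kcal/mol barrier at B3LYP-D3(BJ)/def2-SVP in the gas phase, in electronic energy, above the complex of the two partners. The blind forecast of 22.0 kcal/mol for the barrier in electronic energy above the complex of the two partners at B3LYP-D3(BJ)/def2-SVP in the gas phase was 2.1 kcal/mol too high.

Do the two forming bonds change together or one after the other? The blind forecast that C11-C1 would change before C5-C4 along the path has the numbers leaning in its favour: they put C11-C1 ahead, though not by enough on every measure for a firm call. C11-C1 has made half of its change by 49% of the stretch of the path in which the bonds change, and C5-C4 has made half of its change by 59% of that stretch.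

As for the shape of the path, the blind forecast that the path would run in one stage holds: along the path the bonds change in one stage.

Return to C5-C4 and C11-C1 on the far side of the pass: once 98% of the stretch of the path in which the bonds change lies behind, the electronic energy at B3LYP-D3(BJ)/def2-SVP in the gas phase has come to 27.1 kcal/mol below the complex of the two partners; C5-C4 measures 1.58 Å (bond order 0.95), C11-C1 measures 1.51 Å (1.01).

From the point at 98% of that stretch the energy has 10.7 kcal/mol yet to fall to the minimum at the product end of the path. In the calculation the step shows a reaction energy of -37.8 kcal/mol at B3LYP-D3(BJ)/def2-SVP in the gas phase, in electronic energy, between the minima at the two ends of the path.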